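I begin with the ring of five reacting atoms at the saddle point, and I read it off the step as drawn: `C/[N:4]=[N+:8](\C)[N-:9]c1ccccc1F.Cl[C:6]#[CH:2]>>C[N:4]1[N:8](C)[N:9](c2ccccc2F)[C:6](Cl)=[CH:2]1`.

The step drawn here, read from left to right, is a 1,3-dipolar cycloaddition of an azimine to an alkyne.

I go through the left side. In `C/[N:4]=[N+:8](\C)[N-:9]c1ccccc1F`, N4, N8 and N9 form a chain. N8 bears the positive charge and N9 the negative one. N4 and N8 each carry a methyl group, and N9 carries a fluorophenyl ring. In `[CH:2]#[C:6]Cl`, C6 carries the chlorine and C2 the hydrogen. Two bonds form: N4-C2 and N9-C6. N4-N8 drops to a single bond. C2-C6 is a triple bond on the left and a double bond on the right. The ring at the saddle point is N4, N8, N9, C6 and C2.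

The saddle point and the minima on both sides were optimised at B3LYP-D3(BJ)/def2-SVP. Every other level is a single point on those geometries. So I ask two things. What does going to each other level do to the barrier? And what barrier and reaction energy does each level give?

I fix the frame before any number: energies are given in electronic energy at B3LYP-D3(BJ)/def2-SVP in the gas phase, unless something else is named, and a barrier is counted from the separated molecules.

The shifts come now, one level at a time. I start here: going from B3LYP-D3(BJ)/def2-SVP to B3LYP/6-31G(d)//B3LYP-D3(BJ)/def2-SVP, in electronic energy in the gas phase, raises the barrier, counted from the separated molecules, by 8.1 kcal/mol. Next, going from B3LYP-D3(BJ)/def2-SVP to M06-2X/def2-TZVP//B3LYP-D3(BJ)/def2-SVP, in electronic energy in the gas phase, raises the barrier, counted from the separated molecules, by 6.7 kcal/mol. I move on: going from B3LYP-D3(BJ)/def2-SVP to PBE0-D3(BJ)/def2-TZVP//B3LYP-D3(BJ)/def2-SVP, in electronic energy in the gas phase, raises the barrier, counted from the separated molecules, by 3.5 kcal/mol. Then, going from B3LYP-D3(BJ)/def2-SVP to ωB97M-V/def2-TZVP//B3LYP-D3(BJ)/def2-SVP, in electronic energy in the gas phase, raises the barrier, counted from the separated molecules, by 6.0 kcal/mol. One level remains: going from B3LYP-D3(BJ)/def2-SVP to ωB97X-D/6-311+G(d,p)//B3LYP-D3(BJ)/def2-SVP, in electronic energy in the gas phase, raises the barrier, counted from the separated molecules, by 6.2 kcal/mol.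

Now the barriers themselves, in the same order of levels. Keeping the structures of the saddle point and of the minima on both sides as B3LYP-D3(BJ)/def2-SVP gave them, the barrier in electronic energy above the separated molecules in the gas phase is 10.7 kcal/mol at B3LYP-D3(BJ)/def2-SVP, 18.7 kcal/mol at B3LYP/6-31G(d), 17.3 kcal/mol at M06-2X/def2-TZVP, 14.2 kcal/mol at PBE0-D3(BJ)/def2-TZVP, 16.6 kcal/mol at ωB97M-V/def2-TZVP and 16.9 kcal/mol at ωB97X-D/6-311+G(d,p).

The reaction energies are the last thing on my list, and I keep the same order. I start with a reaction energy in electronic energy between the separate, relaxed molecules of the two sides at B3LYP-D3(BJ)/def2-SVP in the gas phase that comes to -61.5 kcal/mol. Next I write down a reaction energy in electronic energy between the separate, relaxed molecules of the two sides at B3LYP/6-31G(d)//B3LYP-D3(BJ)/def2-SVP in the gas phase that comes to -53.9 kcal/mol. Then comes a reaction energy in electronic energy between the separate, relaxed molecules of the two sides at M06-2X/def2-TZVP//B3LYP-D3(BJ)/def2-SVP in the gas phase that comes to -58.0 kcal/mol. My fourth entry is a reaction energy in electronic energy between the separate, relaxed molecules of the two sides at PBE0-D3(BJ)/def2-TZVP//B3LYP-D3(BJ)/def2-SVP in the gas phase that comes to -61.7 kcal/mol. After that I note a reaction energy in electronic energy between the separate, relaxed molecules of the two sides at ωB97M-V/def2-TZVP//B3LYP-D3(BJ)/def2-SVP in the gas phase that comes to -61.3 kcal/mol. I close on a reaction energy in electronic energy between the separate, relaxed molecules of the two sides at ωB97X-D/6-311+G(d,p)//B3LYP-D3(BJ)/def2-SVP in the gas phase that comes to -62.1 kcal/mol.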